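Notes to self on one step, forecast kept apart from numbers: `CCCc1cc[c:4]([N:1]=[N+:8]=[N-:6])[n:5]c1>>CCCc1cc[c:4]2[n:1][n:8][n:6][n:5]2c1`.

On first sight of these structures the forecaster reasoned that the azide end N6 would attack the ring nitrogen N5 and close a new ring. As drawn, from left to right, this step is an azide-tetrazole ring closure.

Now the drawing itself, slowly. Nothing enters or leaves, since one molecule goes to one isomeric molecule. The azide chain runs N1, N8, N6 and hangs on C4, and C4 is the direct ring neighbour of N5. The reactant has a six-membered pyridine ring. The product keeps that six-membered ring and carries a five-membered ring fused to it. The atoms of the new ring are C4, N1, N8, N6 and N5. In the reactant N6 is a chain end with N8 as its only neighbour, while in the product N6 has both N8 and N5 as neighbours. N5 goes from two ring neighbours to three. So N5-N6 is the one bond that forms, and the drawing cuts nothing. Besides the new bond there are C4-N1 and N8-N6, both present on both sides of the arrow. The reactant is drawn with a plus on N8 and a minus on N6, and the product carries neither sign. The propyl chain stays untouched from one side of the arrow to the other.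

Next, the forecaster's road to a barrier. It reasoned that the azide must turn N6 toward N5 and then bend as the pi system reorganises. It thought the lost linearity of the azide would cost energy. It expected the pyridine ring to give up part of its pi system on the way, and that should cost energy too. It reasoned that a concerted intramolecular closure should keep the price in check. For the new bond the forecaster expected a distance at the transition state well beyond the final length and much shorter than the starting contact. It concluded that this would put the transition state midway along the coordinate, and it guessed central for its look.

Now the calculation. Ground rules for all that comes: the level is ωB97M-V/def2-TZVP//B3LYP-D3(BJ)/def2-SVP in the gas phase and the energies are given in free energy (harmonic, 1 M), unless something else is named; a barrier is counted from the minimum at the reactant end of the path.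

What shape has the path? The path has a single stage.

How high is the climb? A side check with continuum models of two solvents comes ahead of the main figure. Going from the gas phase to a conductor-like polarizable continuum model of acetonitrile at B3LYP-D3(BJ)/def2-SVP, in electronic energy, lowers the barrier, counted from the reactant at its lowest located minimum, by 1.6 kcal/mol. Next to that, going from the gas phase to the SMD (solvation model based on density) continuum model of acetonitrile at B3LYP-D3(BJ)/def2-SVP, in electronic energy, lowers the barrier, counted from the reactant at its lowest located minimum, by 2.5 kcal/mol. Turning to the other solvent, going from the gas phase to a conductor-like polarizable continuum model of toluene at B3LYP-D3(BJ)/def2-SVP, in electronic energy, moves the barrier, counted from the reactant at its lowest located minimum, by 0.8 kcal/mol, which counts as about the same. Its partner model adds this: going from the gas phase to the SMD (solvation model based on density) continuum model of toluene at B3LYP-D3(BJ)/def2-SVP, in electronic energy, lowers the barrier, counted from the reactant at its lowest located minimum, by 1.6 kcal/mol. Now the main figure, across the functionals. Keeping the structures of the saddle point and of the minima on both sides as B3LYP-D3(BJ)/def2-SVP gave them, the barrier in free energy (harmonic, 1 M) above the minimum at the reactant end of the path in the gas phase is 21.0 kcal/mol at B3LYP-D3(BJ)/def2-SVP, 20.8 kcal/mol at B3LYP-D3(BJ)/def2-TZVP, 21.2 kcal/mol at PBE0-D3(BJ)/def2-SVP, 21.3 kcal/mol at ωB97X-D/6-311+G(d,p) and 20.5 kcal/mol at ωB97M-V/def2-TZVP. The blind forecast of 22.0 kcal/mol for the barrier in free energy (harmonic, 1 M) above the minimum at the reactant end of the path at ωB97M-V/def2-TZVP//B3LYP-D3(BJ)/def2-SVP in the gas phase lies 1.5 kcal/mol over the calculated value and counts as a hit.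

Where does the path end, in energy? Comparing its two ends, the calculation has a -2.7 kcal/mol reaction energy in free energy (harmonic, 1 M) between the minima at the two ends of the path at ωB97M-V/def2-TZVP//B3LYP-D3(BJ)/def2-SVP in the gas phase.

Now the geometry of the new bond. The optimised structures have an N5-N6 distance of 1.35 Å at the product end of the path, and the saddle point has an N5-N6 distance of 1.98 Å at the transition state. The forecast of 1.95 Å for N5-N6 is 0.03 Å shorter than the calculated value and counts as a hit.

A convention for the remaining entries: by bond order is meant the Wiberg bond order in the IAO basis, by charge the IAO charge, at B3LYP-D3(BJ)/def2-SVP.

The two ends of the new bond, reactant beside saddle point. The ring nitrogen has -0.31 e on N5 at the reactant end of the path, set beside -0.18 e on N5 at the transition state. The azide end has -0.14 e on N6 at the reactant end of the path, set beside -0.08 e on N6 at the transition state.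

How far have the bonds come at the saddle point? The three bonds in question show a bond order of 0.45 for N5-N6, a bond order of 1.17 for C4-N1 and a bond order of 2.09 for N8-N6. N5-N6 stands at 36% of its change in bond order. The blind forecast that the transition state would be central does not hold: this is an early transition state.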